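You keep talking about the barrier of this step, but the calculation holds a whole set of figures, so which one is the barrier?

Let us begin with the structures: `C[C:6](/[CH:2]=[C:4](/c1ccccn1)[CH:9]=[CH2:7])=[C:5]=O>>C[C:6]1=[CH:2][C:4](c2ccccn2)=[CH:9][CH2:7][C:5]1=O`. On the left, C5 is the ketene carbon. It carries the oxygen and is doubly bonded to C6, and C6 carries a methyl group. C6 is also joined to C2, C2 is doubly bonded to C4, and C4 carries a pyridine ring. C4 also carries the vinyl group made of C9 and C7, with C7 as its methylene end. On the right, C5-C7 forms. The product contains a six-membered ring with a ketone in it. In the same step, C6-C2 rises to a double bond and C4-C9 rises to a double bond, while C5-C6 drops to a single bond, C2-C4 drops to a single bond and C9-C7 drops to a single bond.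

The step drawn here, read from left to right, is a six-electron ring closure of a dienylketene to a cyclohexa-2,4-dienone.

So what is open? How high is the climb to the saddle point? Does that figure move with the kind of energy we count? Does it move with the level of theory?

We need a convention before any figure. Barriers are counted from the minimum at the reactant end of the path; unless something else is named they are given in electronic energy, in the gas phase, at ωB97M-V/def2-TZVP//B3LYP-D3(BJ)/def2-SVP. For this saddle point, the calculation finds a 9.5 kcal/mol barrier in electronic energy above the minimum at the reactant end of the path at ωB97M-V/def2-TZVP//B3LYP-D3(BJ)/def2-SVP in the gas phase.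

Now take the kinds of energy in turn. The vibrational zero point comes in next, and the step shows a 9.2 kcal/mol barrier in electronic energy with zero-point energy above the minimum at the reactant end of the path at ωB97M-V/def2-TZVP//B3LYP-D3(BJ)/def2-SVP in the gas phase. Enthalpy is the following kind, with an 8.5 kcal/mol barrier in enthalpy above the minimum at the reactant end of the path at ωB97M-V/def2-TZVP//B3LYP-D3(BJ)/def2-SVP in the gas phase.

The next quantity is the activation term that enters a rate expression: the gap between the saddle point and its starting structure at a given temperature and standard state, with thermal motion and entropy included. For the step, that quantity appears as a 10.3 kcal/mol barrier in free energy (harmonic, 1 atm) above the minimum at the reactant end of the path at ωB97M-V/def2-TZVP//B3LYP-D3(BJ)/def2-SVP in the gas phase. The treatment of the low modes is the next choice, and it brings a 10.0 kcal/mol barrier in free energy (low modes after Grimme, 1 atm) above the minimum at the reactant end of the path at ωB97M-V/def2-TZVP//B3LYP-D3(BJ)/def2-SVP in the gas phase. The standard state is the final choice, and the step then has a 10.3 kcal/mol barrier in free energy (harmonic, 1 M) above the minimum at the reactant end of the path at ωB97M-V/def2-TZVP//B3LYP-D3(BJ)/def2-SVP in the gas phase and a 10.0 kcal/mol barrier in free energy (low modes after Grimme, 1 M) above the minimum at the reactant end of the path at ωB97M-V/def2-TZVP//B3LYP-D3(BJ)/def2-SVP in the gas phase.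

What about the method itself, with the structures held as they are? On the geometries optimised at B3LYP-D3(BJ)/def2-SVP, the saddle point's and those of the minima on both sides, the barrier in electronic energy above the minimum at the reactant end of the path in the gas phase comes to 5.9 kcal/mol at B3LYP-D3(BJ)/def2-SVP, 6.3 kcal/mol at B3LYP/6-31G(d), 5.2 kcal/mol at PBE0-D3(BJ)/def2-SVP, 9.7 kcal/mol at ωB97X-D/def2-TZVP and 9.5 kcal/mol at ωB97M-V/def2-TZVP.

Now compare each method with the level that supplied the geometries. To begin with, set against B3LYP-D3(BJ)/def2-SVP, B3LYP/6-31G(d)//B3LYP-D3(BJ)/def2-SVP moves the barrier, counted from the minimum at the reactant end of the path, by 0.4 kcal/mol, which counts as about the same, both in electronic energy in the gas phase. Likewise, set against B3LYP-D3(BJ)/def2-SVP, PBE0-D3(BJ)/def2-SVP//B3LYP-D3(BJ)/def2-SVP moves the barrier, counted from the minimum at the reactant end of the path, by 0.7 kcal/mol, which counts as about the same, both in electronic energy in the gas phase. Then, set against B3LYP-D3(BJ)/def2-SVP, ωB97X-D/def2-TZVP//B3LYP-D3(BJ)/def2-SVP raises the barrier, counted from the minimum at the reactant end of the path, by 3.8 kcal/mol, both in electronic energy in the gas phase.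

That leaves the far side of the saddle point, where the path reaches the ring. The step has a reaction energy in electronic energy between the minima at the two ends of the path at B3LYP-D3(BJ)/def2-SVP in the gas phase that comes to -32.5 kcal/mol. The calculation also shows a reaction energy in electronic energy between the minima at the two ends of the path at ωB97M-V/def2-TZVP//B3LYP-D3(BJ)/def2-SVP in the gas phase that comes to -32.9 kcal/mol.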